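In the sulfide `C=C(C)[S:7]C`, S7 carries two carbon groups: a methyl group and an isopropenyl group, bound through the alkene carbon that also bears a methyl group and a terminal methylene. S7 has no oxygen on it. In peracetic acid `C[C:3](=[O:6])[O:5][OH:9]`, C3 carries a methyl group, a double bond to O6 and a single bond to O5; O5 is linked to O9, and O9 bears H9. The atoms O9, O5, C3 and O6 thus form an unbranched chain, with H9 on the O9 end and a carbonyl oxygen on the other end.

The reaction as drawn is `C=C(C)[S:7]C.C[C:3](=[O:6])[O:5][OH:9]>>C=C(C)[S@:7](C)=[O:9].C[C:3]([OH:6])=[O:5]`. Reading across the arrow, the sulfide keeps both carbon groups, and S7 picks up O9, so the oxygen atom goes to sulfur and the carbon-carbon double bond stays as drawn. The product is a sulfoxide: S7 bears the methyl group, the isopropenyl group and O9, and the drawing gives it a defined configuration at S7. O9 arrives there with no hydrogen. S7-O9 forms, O9-O5 breaks, and O9-H9 breaks as well. The drawing places H9 on O6, so H9-O6 forms. In the acetyl part, O5-C3 rises to a double bond and C3-O6 drops to a single bond. The old carbonyl oxygen O6 becomes the hydroxyl oxygen of acetic acid, and the old peroxide oxygen O5 becomes its carbonyl oxygen. Two bonds form and two break, two more change their order, and all six changes belong to the same step, with a single saddle point between the complex of the two partners and the products.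

No structure was relaxed in a solvent: each number there rests on single points at the gas-phase geometries and is set against the gas phase; energies are electronic, at B3LYP-D3(BJ)/def2-SVP, the barrier counted from the complex of the two partners; 0.5 kcal/mol or less counts as about the same. The calculation gives a barrier of 12.8 kcal/mol in the gas phase. In acetonitrile the conductor-like model lowers the barrier by 3.3 kcal/mol and SMD lowers it by 1.7 kcal/mol. In toluene the conductor-like model lowers the barrier by 1.7 kcal/mol and SMD lowers it by 0.9 kcal/mol. In the conductor-like model the barrier comes out 1.6 kcal/mol lower in acetonitrile than in toluene. The sulfoxide `C=C(C)[S@:7](C)=[O:9]` and acetic acid `C[C:3](=[O:5])[OH:6]` stand on the product side of this saddle point. The charges are IAO charges. The named atoms are S7 of the sulfide and C3, O5, O6, O9 and H9 of the peracetic acid: S7-O9 and H9-O6 form, O9-H9 and O9-O5 break, O5-C3 rises to a double bond and C3-O6 drops to a single bond. Signs aside, the named atoms bear 0.73 e more charge at the transition state than at the reactant end of the path. In every 100 steps computed alike whose named atoms bear over 0.10 e more charge, signs aside, at the transition state, acetonitrile in the conductor-like model lowers the barrier in 64, raises it in 16 and leaves it about the same in 20: this step belongs to the 64 with the lower barrier; in SMD acetonitrile lowers this step's barrier.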